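`Br[C:7]([CH:2]=[CH2:8])=[CH2:1].C[C:9]1=[CH:5]CCC1=O`

Two bonds have to be made: C8-C9 forms and C1-C5 forms. No bond is broken outright. Within the diene `Br[C:7]([CH:2]=[CH2:8])=[CH2:1]`, C8-C2 drops to a single bond, C7-C1 drops to a single bond, and C2-C7 rises to a double bond. In the enone `C[C:9]1=[CH:5]CCC1=O`, C9-C5 drops to a single bond. C9 carries the methyl group and is joined to the carbonyl carbon; C5 carries one hydrogen. C7 carries the bromine. The product `C[C@@:9]12[CH2:8][CH:2]=[C:7](Br)[CH2:1][C@@H:5]1CCC2=O` is bicyclic: a new ring of six atoms is joined along the C9-C5 edge to the ring of five atoms that the enone brought with it.

What does the saddle point look like? In the optimised structure the reacting atoms form a ring of six atoms, and its shape is endo. That structure, and the minima on both sides of it, were optimised at B3LYP-D3(BJ)/def2-SVP in the gas phase. Every other level named below is a single point on those structures.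

A sceptic asks what must be fixed before any height can be quoted. Here is the convention: energies are given in electronic energy at B3LYP-D3(BJ)/def2-SVP in the gas phase, unless something else is named, and a barrier is counted from the separated molecules. How high is the barrier at the level that found the structures? The calculation finds a barrier in electronic energy above the separated molecules at B3LYP-D3(BJ)/def2-SVP in the gas phase that comes to 13.7 kcal/mol. What does the step give back? On the product side it ends with a -39.7 kcal/mol reaction energy in electronic energy between the separate, relaxed molecules of the two sides at B3LYP-D3(BJ)/def2-SVP in the gas phase.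

How does the dispersion term enter this height? Here at B3LYP-D3(BJ)/def2-SVP, in electronic energy, the D3(BJ) dispersion term lowers the barrier, counted from the separated molecules, by 12.4 kcal/mol. What remains when the term is left out and the basis set is kept? The single points yield a barrier in electronic energy above the separated molecules at B3LYP/def2-SVP//B3LYP-D3(BJ)/def2-SVP in the gas phase that comes to 26.1 kcal/mol, and with it a -29.4 kcal/mol reaction energy in electronic energy between the separate, relaxed molecules of the two sides at B3LYP/def2-SVP//B3LYP-D3(BJ)/def2-SVP in the gas phase.

Next the basis set is exchanged. What comes out then? The result is a barrier in electronic energy above the separated molecules at B3LYP/6-31G(d)//B3LYP-D3(BJ)/def2-SVP in the gas phase that comes to 26.0 kcal/mol. Against the level of the geometries, in electronic energy in the gas phase, the change from B3LYP-D3(BJ)/def2-SVP to B3LYP/6-31G(d)//B3LYP-D3(BJ)/def2-SVP raises the barrier, counted from the separated molecules, by 12.3 kcal/mol. The energy of the step comes out as a -29.0 kcal/mol reaction energy in electronic energy between the separate, relaxed molecules of the two sides at B3LYP/6-31G(d)//B3LYP-D3(BJ)/def2-SVP in the gas phase.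

One level is still open, different in functional and in basis set. What does it say of the same saddle point? It puts the reaction at a -41.4 kcal/mol reaction energy in electronic energy between the separate, relaxed molecules of the two sides at ωB97M-V/def2-TZVP//B3LYP-D3(BJ)/def2-SVP in the gas phase. For the height it returns a barrier in electronic energy above the separated molecules at ωB97M-V/def2-TZVP//B3LYP-D3(BJ)/def2-SVP in the gas phase that comes to 20.9 kcal/mol. Set beside the starting value, in electronic energy in the gas phase, the change from B3LYP-D3(BJ)/def2-SVP to ωB97M-V/def2-TZVP//B3LYP-D3(BJ)/def2-SVP raises the barrier, counted from the separated molecules, by 7.2 kcal/mol.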